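Nitrogen sits on both labelled carbons in `N=[CH2:9].[H]/N=C\[N:5]=[C:3]=[NH:8]>>[H]/N=C\[NH:5][C:3](=[N:8]/[H])/[CH:9]=N/[H]`. A class here gathers steps in which the same bonds change; in this step a carbon-carbon bond forms, a hydrogen-nitrogen bond forms, a carbon-hydrogen bond breaks and a carbon-nitrogen double bond becomes a single bond; its fellow members are steps that start from two molecules, from a public data set, recomputed here. Of a structure only the changing bonds, and which of them have an atom in common, decide on membership; 10 non-hydrogen atoms is the largest member's size. One reactant, `[CH2:9]=N`, is methanimine: C9 carries H9, a second hydrogen and a double bond to a nitrogen that bears one hydrogen. The other reactant, `[H]/N=C\[N:5]=[C:3]=[NH:8]`, is a carbodiimide. Its central carbon, C3, is joined by double bonds to N5 and N8 and carries nothing else. N8 bears one hydrogen. N5 bears C3 and an imine carbon, and that carbon holds one hydrogen and a double bond to a nitrogen with one hydrogen of its own. The new carbon-carbon bond, C3-C9, joins the carbon of methanimine to the central carbon of the carbodiimide. C9-H9 breaks and N5-H9 forms, which places H9 on the nitrogen attached to C3. N5-C3 drops to a single bond. At the saddle point, C3, C9, H9 and N5 form a ring of four atoms, and N8 lies outside it. In the product, `[H]/N=C\[NH:5][C:3](/[CH:9]=N/[H])=[N:8]/[H]`, C3 bears C9 as its third neighbour, C9 bears one hydrogen, and N5 bears the former H9. Both barriers count from the separated molecules, at B3LYP-D3(BJ)/def2-SVP, with geometries and harmonic frequencies of that level, as ideal gases at 298.15 K and 1 atm each; in this class two molecules meet at the saddle point. To reach a free energy of activation the electronic barrier is corrected for zero-point energy, for thermal enthalpy and, through minus the temperature times its change, for entropy. A correction of +9.7 kcal/mol leads from this step's barrier of 64.2 kcal/mol in electronic energy to 73.9 kcal/mol in free energy. Two molecules become one unit at the saddle point, so free motion turns into vibration: the entropy term alone comes to +12.2 kcal/mol. The class is counted over 75 steps: their median correction is +9.0 kcal/mol, and four in five of them fall between +7.4 kcal/mol and +11.2 kcal/mol; the step told here lies inside that range. With only the electronic barrier of a further step in hand: add 9.0 kcal/mol, keep 2.2 kcal/mol as margin; at least four of five counted steps lay inside. Checked on this step itself: 73.2 kcal/mol from the rule, 73.9 kcal/mol from the calculation, a distance of 0.7 kcal/mol, inside the margin.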